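`CC(C)(C(F)F)[c:5]1[n:4][s:3][c:2](=O)[o:1]1`

Bonds to track here: C5-O1 and S3-C2, in `CC(C)(C(F)F)[c:5]1[n:4][s:3][c:2](=O)[o:1]1>>CC(C)(C(F)F)[C:5]#[N+:4][S-:3].O=[C:2]=[O:1]`. The step drawn here, read from left to right, is a loss of carbon dioxide from a 1,3,4-oxathiazol-2-one to a nitrile sulfide. Both of those bonds break, and the drawing shows no bond forming between atoms that were apart on the left. Reactant first: `CC(C)([c:5]1[n:4][s:3][c:2](=O)[o:1]1)C(F)F` is a five-membered ring of one oxygen, one sulfur, one nitrogen and two carbons, and it carries no formal charge. Going round it by label: O1, C2, S3, N4, C5, and C5 joins back to O1. C2 is a carbonyl carbon, and its exocyclic oxygen bears no label. C5 carries the side chain, a quaternary carbon with two methyl groups and a difluoromethyl group on it. Cutting C5-O1 and S3-C2 opens the ring at two places and splits it into two fragments. The fragment with C5, N4 and S3 is `CC(C)([C:5]#[N+:4][S-:3])C(F)F`, the nitrile sulfide, an open chain with C5-N4 drawn as a triple bond, a formal plus charge on N4 and a formal minus charge on S3. The other fragment is `O=[C:2]=[O:1]`, carbon dioxide, built from C2, O1 and the carbonyl oxygen. C2-O1, a ring single bond on the left, rises to a double bond on the right. Geometries, harmonic frequencies and energies are all computed at B3LYP-D3(BJ)/def2-SVP in the gas phase; both reaction energies are differences between the separate, relaxed molecules of the two sides, product side less reactant side; the class is one in which one molecule becomes two; each species counts as an ideal gas at 1 atm, 298.15 K. This step's reaction energy is 17.1 kcal/mol in electronic energy and 2.7 kcal/mol in free energy: a correction of -14.4 kcal/mol. The entropy term alone comes to -13.1 kcal/mol: two molecules move and turn freely where one did, and what was vibration is now free motion; the remaining -1.3 kcal/mol of the correction comes from zero-point energy and thermal enthalpy. Class aside, over 8,144 computed steps in which one molecule becomes two, none larger than 24 non-hydrogen atoms, the corrections have their median at -15.1 kcal/mol; -17.1 kcal/mol to -13.3 kcal/mol holds four in five; without a class to go by, the estimate is the electronic reaction energy less 15.1 kcal/mol, give or take 2.0 kcal/mol. That margin comes from the steps counted, most of which lose a small molecule, and does not hold for every class: many steps that split a molecule take off about 18 kcal/mol. Counting this class alone, 261 steps give a median correction of -14.0 kcal/mol, four in five between -14.4 kcal/mol and -13.8 kcal/mol; the step told here stands at the lower end of that range. The class's rule gives a further step's reaction energy in free energy as its electronic reaction energy less 14.0 kcal/mol, give or take 0.4 kcal/mol, as far as that range reaches from the median; a margin here is on the correction alone, not on the reaction energy's own accuracy. The coarser rule, worked on this step, gives 2.0 kcal/mol where the calculation has 2.7 kcal/mol: 0.7 kcal/mol apart, inside the coarser rule's margin of 2.0 kcal/mol. The class's rule on this step: 17.1 kcal/mol less 14.0 kcal/mol gives 3.1 kcal/mol, 0.4 kcal/mol from the computed 2.7 kcal/mol, inside the class's margin of 0.4 kcal/mol; here the class's rule comes nearer.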